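`C/[N:3]=[CH:4]/[CH-:2][N+:6]#[C:5]c1cccc(C(F)(F)F)c1`

Study notes, one step. N3 carries a methyl group and C5 carries an aryl ring, with a trifluoromethyl group meta to the ring's link to C5: `C/[N:3]=[CH:4]/[CH-:2][N+:6]#[C:5]c1cccc(C(F)(F)F)c1>>C[n:3]1[cH:4][cH:2][n:6][c:5]1-c1cccc(C(F)(F)F)c1`. As drawn, from left to right, this step is a ring closure of a C-imidoyl nitrile ylide to an imidazole.

The reactant is an open chain of five atoms, N3, C4, C2, N6 and C5, with the methyl group at one end and the aryl ring at the other. N3 is joined to C4 by a double bond. C4 carries one hydrogen and is joined to C2 by a single bond. C2 carries one hydrogen and the formal negative charge, and its remaining bond goes to N6. N6 carries the formal positive charge and is joined to C5 by a triple bond.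

The product is an imidazole, uncharged as drawn, with the methyl group on N3 and the aryl ring on C5. Its ring has five members. The new bond is C5-N3, which links the two ends of the chain. Reactant and product are isomers, and no bond is gone on the product side. In a Kekulé drawing of the product, C4-N3 drops to a single bond and C2-C4 rises to a double bond. C5-N6, a triple bond in the reactant, is a double bond in that drawing. N3 has three neighbours in the product: the methyl carbon, C4 and C5. C5 also has three: N3, N6 and the aryl ring.

One set of geometries, optimised at B3LYP-D3(BJ)/def2-SVP, serves both levels; each reaction energy is taken between the reactant and the product, each at its lowest located minimum; the energies are electronic, in the gas phase. This step's reaction energy reads -56.7 kcal/mol at B3LYP/def2-SVP and -59.1 kcal/mol at B3LYP-D3(BJ)/def2-SVP; the shift is -2.4 kcal/mol. Over 77 counted steps of this class, the median shift is -2.1 kcal/mol, with eight of ten between -3.1 kcal/mol and -0.8 kcal/mol; this step is among those counted and lies inside that span. With a further step of this class in hand, the class's rule gives that step's reaction energy at B3LYP-D3(BJ)/def2-SVP as the one at B3LYP/def2-SVP less 2.1 kcal/mol, with a margin of 1.3 kcal/mol (how far that span reaches from its median); such a margin covers the move from one level to the other and says nothing of the error left at the second; the margin, 1.3 kcal/mol, is more than half of the median's 2.1 kcal/mol: the rule tells which way the reaction energy shifts rather than by how much. On this step: -56.7 kcal/mol less 2.1 kcal/mol gives -58.8 kcal/mol; the value computed at B3LYP-D3(BJ)/def2-SVP is -59.1 kcal/mol, a gap of 0.3 kcal/mol, inside the margin; the rule aside, 2.4 kcal/mol separates the value at B3LYP/def2-SVP from the value at B3LYP-D3(BJ)/def2-SVP. With the geometries unchanged, a better level, ωB97M-V/def2-TZVP, gives this step a reaction energy of -66.9 kcal/mol.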